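Look at the two molecules as drawn, `C[N-:8][N+:2]#[C:3]C(F)(F)F` and `CS[C:9]#[C:5]C`. What sits on the reacting atoms? C3 carries the trifluoromethyl group and N8, with its formal negative charge, carries a methyl group; between them stands N2, formally positive. On the alkyne, C9 bears the methylthio group and C5 a methyl group. C3-C9 forms and N8-C5 forms in the same step, and you arrive at `CS[c:9]1[c:3](C(F)(F)F)[n:2][n:8](C)[c:5]1C`, a ring of five atoms.

How high would you put the climb from the structures alone? The forecaster reasoned that the dipole is a reactive one and that little distortion of the two molecules should be needed. It reasoned that the trifluoromethyl group makes C3 an electrophilic end, and that the methylthio group raises the occupied orbital of the alkyne, but it mistakenly put that orbital's weight on C9, whereas such a donor gives more weight to the far carbon, C5. On that premise, the pairing of C3 with C9 was expected to keep the climb small. Against this, the forecaster thought that an alkyne substituted at both ends would add some cost. For the reaction energy, the forecaster argued that a high-energy dipole and a triple bond going over into two single bonds and a pyrazole ring should release a great deal of energy.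

Now you need a convention: unless something else is named, an energy here is an electronic energy at ωB97M-V/def2-TZVP on geometries from B3LYP-D3(BJ)/def2-SVP in the gas phase, and a barrier is counted from the separated molecules. For this saddle point the calculation finds a barrier of 8.9 kcal/mol in electronic energy above the separated molecules at ωB97M-V/def2-TZVP//B3LYP-D3(BJ)/def2-SVP in the gas phase. On the climb: the blind forecast of 13.0 kcal/mol for the barrier in electronic energy above the separated molecules at ωB97M-V/def2-TZVP//B3LYP-D3(BJ)/def2-SVP in the gas phase lies 4.1 kcal/mol over the calculated value. Across the whole step the result is a -117.2 kcal/mol reaction energy in electronic energy between the separate, relaxed molecules of the two sides at ωB97M-V/def2-TZVP//B3LYP-D3(BJ)/def2-SVP in the gas phase. The blind forecast of -78.0 kcal/mol for the reaction energy in electronic energy between the separate, relaxed molecules of the two sides at ωB97M-V/def2-TZVP//B3LYP-D3(BJ)/def2-SVP in the gas phase lies 39.2 kcal/mol over the calculated value.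

From where else can you count? Start at the complex, and the same saddle point shows a barrier of 13.4 kcal/mol in electronic energy above the complex of the two partners at ωB97M-V/def2-TZVP//B3LYP-D3(BJ)/def2-SVP in the gas phase. And what do other levels give on the same geometries? Side by side, on the geometries optimised at B3LYP-D3(BJ)/def2-SVP, the saddle point's and those of the minima on both sides, the barrier in electronic energy above the separated molecules in the gas phase comes to 4.6 kcal/mol at B3LYP-D3(BJ)/def2-SVP, 8.7 kcal/mol at M06-2X/6-311+G(d,p), 6.8 kcal/mol at M06-2X/6-31G(d) and 8.9 kcal/mol at ωB97M-V/def2-TZVP. Against the geometry's own level, in electronic energy in the gas phase, the change from B3LYP-D3(BJ)/def2-SVP to M06-2X/6-31G(d)//B3LYP-D3(BJ)/def2-SVP raises the barrier, counted from the separated molecules, by 2.1 kcal/mol. With the other basis set, in electronic energy in the gas phase, the change from B3LYP-D3(BJ)/def2-SVP to M06-2X/6-311+G(d,p)//B3LYP-D3(BJ)/def2-SVP raises the barrier, counted from the separated molecules, by 4.1 kcal/mol.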